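`O=C[O:7][CH2:9][CH3:5]`

C5-H9 forms. C9-H9 breaks. C5-C9 breaks. That is my list, and I write it down before anything else. The starting molecule is `O=C[O:7][CH2:9][CH3:5]`. C9 carries H9 and the methyl carbon C5, and it is bonded to O7 of the formate group. H9 has to leave C9 and end up on C5, while C5 lets go of C9. What comes off is methane, `[CH4:5]`. What stays is `O=C[O+:7]=[CH-:9]`, drawn with a positive formal charge on O7 and a negative one on C9. C9-O7 rises to a double bond in the drawing.

Now the shape of the saddle point. C9, H9 and C5 are the three reacting atoms that form a ring there. C9-O7 lies outside that ring. I accept that and move on.

Next I need a convention for energies. I fix it once: unless something else is named, an energy here is an electronic energy at B3LYP-D3(BJ)/def2-SVP in the gas phase, and a barrier is counted from the minimum at the reactant end of the path. The saddle point and the minima on both sides were optimised at B3LYP-D3(BJ)/def2-SVP; every other level is a single point on those structures.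

My questions are these. How high is the barrier at the geometry's own level? What does each of the other levels give for the same saddle point? By how much does each differ from the geometry's own level?

I take the barriers as one set: keeping the structures of the saddle point and of the minima on both sides as B3LYP-D3(BJ)/def2-SVP gave them, the barrier in electronic energy above the minimum at the reactant end of the path in the gas phase is 93.6 kcal/mol at B3LYP-D3(BJ)/def2-SVP, 93.7 kcal/mol at B3LYP/def2-SVP, 96.6 kcal/mol at M06-2X/def2-TZVP and 95.8 kcal/mol at ωB97M-V/def2-TZVP.

The reaction energies get their own look. At the geometry's own level the calculation finds a reaction energy in electronic energy between the minima at the two ends of the path at B3LYP-D3(BJ)/def2-SVP in the gas phase that comes to 86.5 kcal/mol. I then note a reaction energy in electronic energy between the minima at the two ends of the path at B3LYP/def2-SVP//B3LYP-D3(BJ)/def2-SVP in the gas phase that comes to 85.7 kcal/mol. The third entry is a reaction energy in electronic energy between the minima at the two ends of the path at M06-2X/def2-TZVP//B3LYP-D3(BJ)/def2-SVP in the gas phase that comes to 85.6 kcal/mol. The fourth is a reaction energy in electronic energy between the minima at the two ends of the path at ωB97M-V/def2-TZVP//B3LYP-D3(BJ)/def2-SVP in the gas phase that comes to 83.7 kcal/mol.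

Now the shifts, in the same order of levels. On the dispersion term, at B3LYP-D3(BJ)/def2-SVP, in electronic energy, the D3(BJ) dispersion term moves the barrier, counted from the minimum at the reactant end of the path, by 0.1 kcal/mol, which counts as about the same. Then, set against B3LYP-D3(BJ)/def2-SVP, M06-2X/def2-TZVP//B3LYP-D3(BJ)/def2-SVP raises the barrier, counted from the minimum at the reactant end of the path, by 3.0 kcal/mol, both in electronic energy in the gas phase. And for the remaining level, set against B3LYP-D3(BJ)/def2-SVP, ωB97M-V/def2-TZVP//B3LYP-D3(BJ)/def2-SVP raises the barrier, counted from the minimum at the reactant end of the path, by 2.2 kcal/mol, both in electronic energy in the gas phase.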